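As drawn, `C[S-:6]` carries its negative charge on S6, and S6 holds one methyl group beside it. The other molecule, `[CH3:1][F:7]`, is a carbon, C1, with three hydrogens and the fluorine F7. The products are `C[S:6][CH3:1]` and `[F-:7]`, so the charge ends on fluorine. S6-C1 forms and C1-F7 breaks, in the same step.

How high does the saddle point of this exchange lie? A height needs a convention, and for what comes next the level is ωB97M-V/def2-TZVP//B3LYP-D3(BJ)/ma-def2-SVP (with p functions on hydrogen) in a conductor-like polarizable continuum model of acetonitrile and the energies are given in electronic energy, unless something else is named; a barrier is counted from the separated molecules; the geometries were optimised in that medium too. The saddle point then stands at a barrier in electronic energy above the separated molecules at ωB97M-V/def2-TZVP//B3LYP-D3(BJ)/ma-def2-SVP (with p functions on hydrogen) in a conductor-like polarizable continuum model of acetonitrile that comes to 20.3 kcal/mol.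

What does the vibrational ground state do to this number? In the computed frequencies, going from electronic energy to electronic energy with zero-point energy at B3LYP-D3(BJ)/ma-def2-SVP (with p functions on hydrogen) in a conductor-like polarizable continuum model of acetonitrile moves the barrier, counted from the separated molecules, by 0.4 kcal/mol, which counts as about the same. The result is a barrier in electronic energy with zero-point energy above the separated molecules at ωB97M-V/def2-TZVP//B3LYP-D3(BJ)/ma-def2-SVP (with p functions on hydrogen) in a conductor-like polarizable continuum model of acetonitrile that comes to 20.0 kcal/mol.

And the thermal terms of the enthalpy? Here going from electronic energy to enthalpy at B3LYP-D3(BJ)/ma-def2-SVP (with p functions on hydrogen) in a conductor-like polarizable continuum model of acetonitrile moves the barrier, counted from the separated molecules, by 0.5 kcal/mol, which counts as about the same. The calculation gives a barrier in enthalpy above the separated molecules at ωB97M-V/def2-TZVP//B3LYP-D3(BJ)/ma-def2-SVP (with p functions on hydrogen) in a conductor-like polarizable continuum model of acetonitrile that comes to 19.9 kcal/mol.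

Two molecules meet in one saddle point. What happens to the barrier once it is quoted as a free energy? With every vibration taken as harmonic, going from electronic energy to free energy (harmonic, 1 atm) at B3LYP-D3(BJ)/ma-def2-SVP (with p functions on hydrogen) in a conductor-like polarizable continuum model of acetonitrile raises the barrier, counted from the separated molecules, by 7.6 kcal/mol. The optimised structures and their frequencies lead to a barrier in free energy (harmonic, 1 atm) above the separated molecules at ωB97M-V/def2-TZVP//B3LYP-D3(BJ)/ma-def2-SVP (with p functions on hydrogen) in a conductor-like polarizable continuum model of acetonitrile that comes to 28.0 kcal/mol.

How are the softest vibrations to be counted? In the treatment after Grimme, the entropy of each vibration lies between that of a harmonic oscillator and that of a free rotor, closer to the rotor the softer the vibration is, while zero-point energy and enthalpy stay harmonic. Treated this way, the step has a barrier in free energy (low modes after Grimme, 1 atm) above the separated molecules at ωB97M-V/def2-TZVP//B3LYP-D3(BJ)/ma-def2-SVP (with p functions on hydrogen) in a conductor-like polarizable continuum model of acetonitrile that comes to 28.3 kcal/mol.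

Which standard state is meant? Referred to the other one, the harmonic value is a barrier in free energy (harmonic, 1 M) above the separated molecules at ωB97M-V/def2-TZVP//B3LYP-D3(BJ)/ma-def2-SVP (with p functions on hydrogen) in a conductor-like polarizable continuum model of acetonitrile that comes to 26.1 kcal/mol. With the soft vibrations treated after Grimme, it becomes a barrier in free energy (low modes after Grimme, 1 M) above the separated molecules at ωB97M-V/def2-TZVP//B3LYP-D3(BJ)/ma-def2-SVP (with p functions on hydrogen) in a conductor-like polarizable continuum model of acetonitrile that comes to 26.4 kcal/mol.

The last question keeps the geometries and the kind of energy and changes only the level. What does each level make of the same saddle point? Set side by side, the barrier in electronic energy above the separated molecules in a conductor-like polarizable continuum model of acetonitrile, always with the saddle point and the minima on both sides as optimised at B3LYP-D3(BJ)/ma-def2-SVP (with p functions on hydrogen), comes to 16.0 kcal/mol at B3LYP-D3(BJ)/ma-def2-SVP (with p functions on hydrogen), 22.5 kcal/mol at M06-2X/def2-TZVP, 18.2 kcal/mol at PBE0-D3(BJ)/def2-TZVP, 21.4 kcal/mol at ωB97X-D/def2-TZVP and 20.3 kcal/mol at ωB97M-V/def2-TZVP.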